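In `CCC/[C:1](=[N:7]\CC)[N:3](C)[C:6](C)=O>>CCC/[C:1]([N:7](CC)[C:6](C)=O)=[N:3]\C`, the bond C6-N7 has to be made and the bond C6-N3 broken. The step drawn here, read from left to right, is a 1,3-shift of an acyl group between the two nitrogens of an amidine.

The reactant is built around C1, the amidine carbon. C1 carries a propyl group, a double bond to N7 and a single bond to N3. N7 carries an ethyl group besides its double bond. As drawn, that ethyl group stands on the same side of the double bond as the propyl group on C1. N3 has three single bonds: to C1, to a methyl group and to C6. C6 is the carbonyl carbon of an acetyl group, and it carries a methyl group and a double bond to oxygen in addition to its bond to N3. In the reactant, C6 and N7 have no bond between them, and they are linked through N3 and C1.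

The changes are confined to the four atoms C6, N3, C1 and N7. The propyl group stays on C1, the methyl group on N3 and the ethyl group on N7, and the acetyl group keeps its own bonds intact. Reactant and product are isomers, made of the same atoms. Besides the new bond at C6, two bonds of the amidine change: N3-C1 rises to a double bond, and C1-N7 drops to a single bond.

In the product, N7 bears the ethyl group, the acetyl group and C1, all through single bonds. N3 now bears its methyl group and a double bond to C1, and as drawn that methyl group stands on the same side of the double bond as the propyl group.

B3LYP-D3(BJ)/def2-SVP, gas phase, for energies, geometries and harmonic frequencies alike; in this class one molecule passes through the saddle point, and both barriers count from the reactant at its lowest located minimum. The energy that vibrations keep at absolute zero, the zero-point energy, differs between starting point and saddle point: that difference is added. In electronic energy 29.9 kcal/mol, with zero-point energy 28.3 kcal/mol: this reaction's correction comes to -1.6 kcal/mol. 59 reactions counted for the class: a median correction of -1.7 kcal/mol, four in five between -2.0 kcal/mol and -1.4 kcal/mol. For a further reaction of the class: its electronic barrier less 1.7 kcal/mol, margin 0.3 kcal/mol: enough in at least four of five counted reactions. For this reaction the median correction gives 28.2 kcal/mol, the computed barrier 28.3 kcal/mol: a gap of 0.1 kcal/mol, inside the margin.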